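How high is the barrier for this step? We put the drawing on the board and read it from the metal outward. `[Rh+2:5]<-1<-2<-3<-4(<-[c-]5([c]4(C)[c]3(C)[c]2(C)[c]51C)C)(<-[n:4]1c(-c2nccc[cH:1]2)nc(cc1O)C)[O:2]C(=[O:3])C(C)(C)C>>[Rh+2:5]<-1<-2<-3<-4<-5(<-[c]6(C)[c-]1(C)[c]2([c]4([c]63C)C)C)([c:1]1cccnc1-c1nc(C)cc([n:4]15)O)<-[O:2]=C([OH:3])C(C)(C)C`

Both geometries and energies stem from the neural network potential OrbMol v2. We begin with what sits on the metal. At the start Rh5 carries pentamethylcyclopentadienyl and pivalate. Beside those two ligands we find N4, a nitrogen of a pyrimidine ring that also carries a methyl group and a hydroxyl group. The carbon between the two nitrogens of that pyrimidine bears a pyridine ring. C1 is the pyridine carbon neighbouring that link, and it carries H1. The pyridine nitrogen lies on the other side of the link and is bonded to no metal in either form. In the pivalate, O2 is the oxygen on the metal and O3 is its partner on the same carbon, a carbon that also bears a tertiary butyl group.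

The drawing shows a metalation of an aromatic carbon by rhodium, with the proton passed to a bound carboxylate. In the drawing Rh5-C1 and H1-O3 form while C1-H1 breaks. The end form holds a new five-membered ring of Rh5, C1, the two linking carbons and N4, and the pivalate has become neutral pivalic acid, still on the metal through O2.

The drawing leaves us some questions. Does C1 already sit near Rh5 before any bond appears on paper? How far along is H1 at the top, and does its path run in line from carbon to oxygen? Does O2 keep its hold on the metal throughout?

At the start C1 is within reach of Rh5, a contact that is not drawn. Rh5-C1 is 2.64 Å at the outset, 2.23 Å at the top and 2.04 Å at the finish. At the outset C1-H1 is 1.09 Å, at the top 1.33 Å, and H1-O3 passes from 1.33 Å at the top to 0.98 Å at the finish. At the top the angle C1-H1-O3 comes to 165°. Rh5-O2 reads 2.09 Å at the top, against 2.04 Å at the outset and 2.17 Å at the finish. The angle N4-Rh5-C1 runs from 77° at the top to 78° at the finish, and the angle O2-Rh5-C1 measures 101° at the top.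

Now we turn to the energies. OrbMol v2 aims to copy ωB97M-V/def2-TZVPD, and a small network trained at this level on similar steps corrected the electronic energies. Zero-point energy is missing from the electronic energies, while a hydrogen moves in this step. The whole is a singly charged cation, treated without a counterion. The measure is gas-phase electronic energy, from the starting form. We find a 7.6 kcal/mol barrier. The barrier is that of one initial conformer. The step ends 8.4 kcal/mol below its start. The start is the form with one arm of the carboxylate free, and the cost of reaching it from the chelate is not counted. This is a single step of the cycle, from a complex taken as already formed.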